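`CO/[CH:7]=[CH:3]/CCC/[CH:2]=[CH:9]/[CH:5]=[CH:4]/Cl`

Let us look at the reacting carbons on the board. C7 carries a methoxy group, C4 carries a chlorine, and a chain of three methylene carbons joins C3 to C2. C2-C9 and C5-C4 are double bonds joined through C9-C5, and C3-C7 is a further double bond. We write the step as `CO/[CH:7]=[CH:3]/CCC/[CH:2]=[CH:9]/[CH:5]=[CH:4]/Cl>>CO[C@H:7]1[C@@H:3]2CCC[C@H:2]2[CH:9]=[CH:5][C@H:4]1Cl`. As drawn, from left to right, this step is an intramolecular Diels-Alder reaction. Two bonds form, C2-C3 and C4-C7. C9-C5 rises to a double bond, while C2-C9, C5-C4 and C3-C7 drop to single bonds. As drawn, the product holds a five-membered ring fused to a six-membered ring.

What should we make of these groups? The forecaster reasoned that the oxygen on C7 would push electron density onto C3. It reasoned that the chlorine on C4 would leave C2 as the more electrophilic end of the diene. The forecaster argued that this electronic match and the short tether would both pair C3 with C2. One would therefore expect C2-C3 to change before C4-C7. The forecaster expected one stage with no intermediate, since neither substituent should support a discrete zwitterion. The forecaster reasoned that lost diene conjugation would cost energy and that the methoxy group would lower the barrier somewhat. The forecaster expected a transition state central along the path.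

Now we walk the path from the reactant end, and we need two conventions for that. Unless something else is named, an energy here is an electronic energy at B3LYP-D3(BJ)/def2-SVP in the gas phase and a barrier is counted from the minimum at the reactant end of the path. By bond order is meant the Wiberg bond order in the IAO basis.

We keep our eyes on C2-C3 and C4-C7: the point at 2% of the stretch of the path in which the bonds change has an electronic energy at B3LYP-D3(BJ)/def2-SVP in the gas phase of 14.9 kcal/mol above the minimum at the reactant end of the path, with 2.56 Å for C2-C3 (bond order 0.07), 2.76 Å for C4-C7 (0.05).

Where does the transition state lie? 45% of the stretch of the path in which the bonds change lies before the transition state. The blind forecast that the transition state would be central does not hold: early or late is judged here by the bond orders: on average the two forming bonds have come 38% of their way at the transition state (early under 40%, late over 60%), which makes it early; the place on the way, in per cent of the stretch, is a second measure.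

How high is the pass? One computed answer is a 31.2 kcal/mol barrier in electronic energy above the minimum at the reactant end of the path at ωB97M-V/def2-TZVP//B3LYP-D3(BJ)/def2-SVP in the gas phase. The path itself has a 27.2 kcal/mol barrier in electronic energy above the minimum at the reactant end of the path at B3LYP-D3(BJ)/def2-SVP in the gas phase. The blind forecast of 26.0 kcal/mol for the barrier in electronic energy above the minimum at the reactant end of the path at B3LYP-D3(BJ)/def2-SVP in the gas phase proved 1.2 kcal/mol too low, which counts as a hit.

Do C2-C3 and C4-C7 change in sequence? C2-C3 has made half of its change by 49% of the stretch of the path in which the bonds change, and C4-C7 has made half of its change by 56% of that stretch. The blind forecast that C2-C3 would change before C4-C7 along the path has the numbers leaning for it: they put C2-C3 ahead, though not by enough on every measure for a firm call.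

How many stages does the path have? The forecast that the path would run in one stage holds: along the path the bonds change in one stage.

Then we return to C2-C3 and C4-C7: the point at 74% of the stretch of the path in which the bonds change has an electronic energy at B3LYP-D3(BJ)/def2-SVP in the gas phase of 10.8 kcal/mol above the minimum at the reactant end of the path, with 1.80 Å for C2-C3 (bond order 0.82), 2.03 Å for C4-C7 (0.69).

At 74% of that stretch the path is not yet at its end: the energy there lies 32.7 kcal/mol above the minimum at the product end of the path. The calculation gives a -21.9 kcal/mol reaction energy in electronic energy between the minima at the two ends of the path at B3LYP-D3(BJ)/def2-SVP in the gas phase.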